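For the step `C[c:8]1[n:7][cH:10][cH:2][n:9][n:5]1.COC(=O)O[CH:4]=[CH2:6]>>COC(=O)O[C@@H:4]1[C@:8]2(C)[N:7]=[CH:10][C@@H:2]([N:9]=[N:5]2)[CH2:6]1`, which bonds change, and what does its barrier say for a next step of the same class? The step drawn here, read from left to right, is a Diels-Alder reaction of an azine with an alkene.

Two bonds have to be made, C8-C4 and C2-C6. Nothing has to be broken outright: every other change is a change of bond order. The azine is a six-membered ring of three nitrogen and three carbon atoms, with the ring running C8, N5, N9, C2, C10, N7 and back to C8. N5 and N9 are neighbours, and N7 stands between C8 and C10. C8 bears the methyl group, while C2 and C10 each bear a hydrogen. C8 and C2 lie opposite each other in the ring, three bonds apart by either route. The alkene is methyl vinyl carbonate: C4 bears one hydrogen and the oxygen of the methyl carbonate group, and C6 is a methylene end with two hydrogens. C8-C4 joins the methyl-bearing ring carbon to the oxygen-bearing alkene carbon, and C2-C6 joins the other ring carbon to the methylene end. In the same step, C4-C6 drops to a single bond. Each of C8-N5, N9-C2, C8-N7 and C10-C2 drops to a single bond. N5-N9 rises to a double bond, and N7-C10 rises to a double bond. The product is bicyclic: C8 and C2 are bridgeheads linked by three two-atom bridges, N5-N9, N7-C10 and C4-C6. C8 now bears the methyl group, N5, N7 and C4, and C2 bears a hydrogen, N9, C10 and C6.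

On geometries from B3LYP-D3(BJ)/def2-SVP throughout: electronic energies in the gas phase, with barriers from the separated molecules. Between B3LYP/def2-SVP and B3LYP-D3(BJ)/def2-SVP this step's barrier moves by -11.0 kcal/mol: from 29.8 kcal/mol to 18.8 kcal/mol. Over 221 steps of the class, computed alike, that change has a median of -10.9 kcal/mol; its middle eight tenths run from -12.2 kcal/mol to -9.5 kcal/mol: this step lies inside that span. Add the class's median to a barrier at B3LYP/def2-SVP: in eight of ten or more of these steps the sum lay within 1.4 kcal/mol of the barrier at B3LYP-D3(BJ)/def2-SVP; on a next step of the class allow for as much. On this step itself 29.8 kcal/mol with the median added gives 18.9 kcal/mol, 0.1 kcal/mol from the 18.8 kcal/mol at B3LYP-D3(BJ)/def2-SVP: within that allowance.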